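`C/[CH:2]=[N+:7](/C)[O-:6].N#C[C:1](C#N)=[CH2:4]>>C[C@H:2]1[N:7](C)[O:6][C:1](C#N)(C#N)[CH2:4]1`

`CC/[CH:2]=[N+:7](/C)[O-:6].N#C[C:1](C#N)=[CH2:4]>>CC[C@H:2]1[N:7](C)[O:6][C:1](C#N)(C#N)[CH2:4]1`

One class holds both reactions shown: taken from left to right as drawn, either one is a 1,3-dipolar cycloaddition of a nitrone to an alkene.

The single change between the two structures is the group on C2: the methyl member, drawn first, has a methyl group there, and the ethyl member, drawn second, has an ethyl group. On the left-hand side of each reaction stand two molecules. One is the nitrone, in which C2 is double-bonded to N7, N7 bears a formal positive charge and a methyl group of its own, and O6, attached to N7, bears a formal negative charge. The other is the alkene, with two cyano groups on C1 and a methylene end at C4. On the right-hand side stands one neutral molecule, a five-membered ring running through C2, N7, O6, C1 and C4. This side has two bonds that the left-hand side has not: C2-C4 forms, and O6-C1 forms. No drawn connection is lost outright: C2-N7 drops to a single bond, and C4-C1 drops to a single bond. The varied group stands directly on an atom whose bonds change, on both sides: in the nitrone it is attached to the doubly bonded C2, and in the ring to C2, which now carries the new C2-C4 bond.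

For both members the reaction energy is taken between the separate, relaxed molecules of the two sides, right-hand side less left-hand side; reactants and products keep their gas-phase structures, and the solvent model is applied to these in a single-point calculation; lower means further towards the negative; at 1.0 kcal/mol or less apart, two reaction energies are too close to call; neither the kind of energy nor the level changes: each number is an electronic reaction energy at B3LYP-D3(BJ)/def2-SVP. For the reaction energy in the gas phase the calculation returns -21.9 kcal/mol for the methyl member and -22.4 kcal/mol for the ethyl member; neither is named as the lower, since 0.5 kcal/mol is too close to call. The reaction energies in a conductor-like polarizable continuum model of acetonitrile are -16.3 kcal/mol (the methyl member) and -17.5 kcal/mol (the ethyl member): a difference of 1.2 kcal/mol, and the ethyl member lies lower. The difference, the ethyl member's reaction energy less the methyl member's, is what a formal exchange would cost or give: the ethyl member's reaction forwards together with the methyl member's backwards. As the medium changes, the methyl member's reaction energy shifts by +5.6 kcal/mol, the ethyl member's by +4.9 kcal/mol: the difference goes from -0.5 kcal/mol to -1.2 kcal/mol, a change of 0.7 kcal/mol. The count for this class covers 286 pairs built from 353 reactions: 0.7 kcal/mol is the median size of a difference's change, 3.9 kcal/mol that of a reaction energy's shift; in eight pairs out of ten the change is 1.4 kcal/mol or less; 195 pairs can be ranked in the gas phase, and in the conductor-like model of acetonitrile the ranking is unchanged in 161, reversed in none and lost, as too close, in 34; this pair was itself counted. Looking ahead to the next pair of this class, estimate the difference in the conductor-like model of acetonitrile by the one in the gas phase; eight times out of ten the two lie within 1.4 kcal/mol; the ranking is kept in 161 of 195 ranked pairs; single reaction energies are shifted at least twice as much, 3.9 kcal/mol against 0.7 kcal/mol in the median; the 1.4 kcal/mol reflects how the differences scatter, not how accurate the continuum model is. In this pair the difference changes by 0.7 kcal/mol, within the rule's 1.4 kcal/mol; no ranking can be given in the gas phase; in the conductor-like model of acetonitrile the ethyl member is the lower.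

How often such an estimate holds was counted on some computed cases of the class; for further cases it may hold less often.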